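The ring of atoms in which the bonds change has five members, three nitrogens of the azide and two carbons of the alkyne, in the reaction `CC(C)(C)[N:9]=[N+:5]=[N-:6].FC(F)C[C:4]#[CH:7]>>CC(C)(C)[n:9]1[n:5][n:6][cH:7][c:4]1CC(F)F`. The azide is a chain of three nitrogens, N9, N5 and N6, drawn with the double bonds N9-N5 and N5-N6, a formal positive charge on the central N5 and a formal negative charge on the terminal N6. N9 carries a tert-butyl group, and N6 carries no substituent. The second molecule is a terminal alkyne: C7 bears a hydrogen, and C4 bears a methylene carbon, which is bonded in turn to a difluoromethyl carbon. Two bonds form between the molecules: N9 joins C4, the carbon with the side chain, in the new bond N9-C4, and N6 joins C7, the carbon with the hydrogen, in the new bond N6-C7. The triple bond C4-C7 and the double bonds N9-N5 and N5-N6 become ring bonds. The product holds a new five-membered triazole ring, with the tert-butyl group on N9, the side chain on C4 and the hydrogen on C7, and it carries no formal charges.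

This reaction's class has a card (a summary in numbers, counted over reactions of one class), which rests on 52 reactions of our own computing; each is, as drawn, a 1,3-dipolar cycloaddition of an azide to an alkyne; these reactions all pair an azide with a terminal alkyne; of each the card counts the path that bonds the substituted carbon of the alkyne to the substituted nitrogen of the azide. What changes across the card's reactions: the group on the azide's nitrogen and the group on the methylene carbon beside a terminal triple bond; apart from that they are drawn alike. All energies here are electronic, at ωB97M-V/def2-TZVP//B3LYP-D3(BJ)/def2-SVP in the gas phase, and a barrier is measured from the separated molecules. The card's barriers: median 18.0 kcal/mol; eight in ten from 16.4 kcal/mol to 19.3 kcal/mol. As an estimate for a member left out, the median of the others has a mean absolute error of 1.1 kcal/mol; for 88% of the members it lies within two kcal/mol. For this reaction, left out of the count, the card says 18.0 kcal/mol. For this reaction the calculation gives a barrier of 20.7 kcal/mol. The range of eight in ten of the card's barriers has this one over its upper end. The estimate stands 2.7 kcal/mol too low, which is larger than the 1.1 kcal/mol that the card errs by on the mean. At the saddle point, N9-C4 spans 2.20 Å to 2.25 Å over the card's middle eight tenths, is estimated at 2.23 Å and calculated at 2.26 Å; N6-C7 spans 2.10 Å to 2.16 Å over the card's middle eight tenths, is estimated at 2.12 Å and calculated at 2.06 Å. Of the two forming bonds, estimate and calculation have the same one as the longer: N9-C4.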